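`COC(=O)C[NH2+:6][BH3-:4].C/[CH:7]=[N:8]/C>>COC(=O)C[NH:6][BH2:4].C[CH2:7][NH:8]C`

`c1ccc([NH2+:6][BH3-:4])cc1.C/[CH:7]=[N:8]/C>>c1ccc([NH:6][BH2:4])cc1.C[CH2:7][NH:8]C`

One class holds both reactions shown: taken from left to right as drawn, either one is a transfer of two hydrogens from an amine borane to an imine.

The (methoxycarbonyl)methyl member and the phenyl member start from the same imine, with C7 doubly bonded to N8 and a methyl group on each of these two atoms. The left-hand side of each also holds an amine borane, in which N6 bears a formal plus charge and carries H6, while B4 bears a formal minus charge and carries H4. The right-hand side of each holds two molecules. One is a secondary amine with the former H4 on C7 and the former H6 on N8. The other is a boron-nitrogen compound in which N6 and B4 have lost their formal charges. For both members, H6-N8 is a new bond and H4-C7 is a new bond, H6-N6 is lost and B4-H4 is lost, and C7-N8 drops to a single bond.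

The one group that changes sits directly on N6, an atom whose bonds change, on both sides of the reaction. In the (methoxycarbonyl)methyl member, a methylene carbon joins N6 to the ester group. In the phenyl member, a ring carbon of the phenyl group is bonded directly to N6.

In the solvent model no structure is relaxed again: reactants and products stand as optimised in the gas phase; a reaction energy is, for both members, the difference between the separate, relaxed molecules of the two sides, left-hand side subtracted from right-hand side; only the medium changes; the reaction energies stay electronic and at B3LYP-D3(BJ)/def2-SVP; reaction energies are ranked with their signs, the more negative being the lower, and not ranked at 1.0 kcal/mol or less apart.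

The (methoxycarbonyl)methyl member's reaction energy in the gas phase amounts to -24.7 kcal/mol, the phenyl member's to -30.6 kcal/mol: the phenyl member is lower in reaction energy by 5.9 kcal/mol.

In a conductor-like polarizable continuum model of acetonitrile the reaction energy of the (methoxycarbonyl)methyl member is -15.7 kcal/mol and that of the phenyl member -20.9 kcal/mol, so that the phenyl member lies 5.2 kcal/mol lower.

On paper, the phenyl member's reaction forwards and the (methoxycarbonyl)methyl member's backwards add up to an exchange, whose energy is the phenyl member's reaction energy less the (methoxycarbonyl)methyl member's.

As the medium changes, the (methoxycarbonyl)methyl member's reaction energy shifts by +9.0 kcal/mol, the phenyl member's by +9.7 kcal/mol; the difference between the two changes by 0.7 kcal/mol, from -5.9 kcal/mol to -5.2 kcal/mol.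

In this class, where 151 pairs of 125 reactions are counted, the median shift of a reaction energy is 10.8 kcal/mol in size, the median change of a difference 0.5 kcal/mol; eight in ten differences change by 1.1 kcal/mol or less; a lower member is named in the gas phase in 95 pairs; in the conductor-like model of acetonitrile that member stays lower in 91, gives way in none, and the call is too close in 4; this pair was itself counted.

If a further pair from the class is to be judged, take the difference as it stands in the gas phase and use that value in the conductor-like model of acetonitrile: eight pairs out of ten stay within 1.1 kcal/mol; in 91 of the 95 ranked pairs the lower member stays the same; the 0.5 kcal/mol of a difference compares with 10.8 kcal/mol for a reaction energy on its own: at least double; the accuracy of the continuum model is not what these counts test.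

Held against that rule, this pair's difference changes by 0.7 kcal/mol, within the rule's 1.1 kcal/mol; the ranking is the same both times: the phenyl member lies lower in the gas phase and in the conductor-like model of acetonitrile.

How often such an estimate holds was counted on some computed cases of the class; for further cases it may hold less often.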